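Which bonds have to be made and broken in `C=CC[N+:5](=[CH2:3])[O-:2].C[C:1]#[C:9]C=O>>C=CC[N:5]1[CH2:3][C:1](C)=[C:9](C=O)[O:2]1`? The step drawn here, read from left to right, is a 1,3-dipolar cycloaddition of a nitrone to an alkyne.

Two bonds form: C3-C1 and O2-C9. Two drawn bonds change their order as well. C3-N5 drops to a single bond, and C1-C9, a triple bond in the alkyne, stands as a double bond in the product. N5-O2 is drawn as a single bond on both sides. Nothing breaks as drawn: every atom that starts out bonded to a neighbour stays bonded to it.

What does the nitrone bring to the step? In `C=CC[N+:5](=[CH2:3])[O-:2]`, C3 is a methylene end, joined to N5 by the double bond. N5 carries a formal positive charge and an allyl group. O2 carries a formal negative charge and has N5 as its one neighbour. The carbon-carbon double bond of the allyl group stands on neither list of changes and appears unchanged in the product.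

What does the alkyne bring? In `C[C:1]#[C:9]C=O`, the two ends of the triple bond bear different groups: C1 has a methyl group and C9 an aldehyde group.

Which end meets which? As drawn, the methylene carbon C3 bonds to the methyl-bearing C1, and the oxygen O2 bonds to the aldehyde-bearing C9. At the saddle point the reacting atoms form a ring of five atoms.

What is new in `C=CC[N:5]1[CH2:3][C:1](C)=[C:9](C=O)[O:2]1`? It holds a five-membered ring closed through N5, C3, C1, C9 and O2, and the formal charges are gone. N5 keeps the allyl group, while the methyl and aldehyde groups now sit on the ring's carbon-carbon double bond.

Counted from the separated molecules: electronic energies, gas phase, geometries from B3LYP-D3(BJ)/def2-SVP throughout. At M06-2X/def2-TZVP this step's barrier is 11.3 kcal/mol, at ωB97M-V/def2-TZVP 10.4 kcal/mol: a move by -0.9 kcal/mol. The 194 steps of its class computed alike show -1.2 kcal/mol in the median for that change, eight of ten between -1.9 kcal/mol and -0.8 kcal/mol: this step lies inside that span. What to allow for on a next step of this class computed alike: 0.7 kcal/mol around the barrier at M06-2X/def2-TZVP with the class's median added, as in eight of ten or more of these steps. This step's own sum, 10.1 kcal/mol, misses its barrier at ωB97M-V/def2-TZVP by 0.3 kcal/mol: within the allowance; with nothing added the two barriers lie 0.9 kcal/mol apart; this step is itself among the 194 steps counted.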